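Let us put the two reactants up and read what is drawn. The one partner is a bare bromide ion, `[Br-:9]`, with its formal negative charge on Br9. The other is `Cc1ccc([CH2:1][Br:8])cc1`. Its reacting carbon, C1, is a methylene group: it carries two hydrogens, the bromine Br8, and a benzene ring. On that ring, opposite the carbon that holds C1, sits a methyl group. The ring itself has six members and keeps all its bonds throughout.

Now the products, `Cc1ccc([CH2:1][Br:9])cc1` and `[Br-:8]`. The skeleton is the same as what we started with; only the labels on the bromines have changed places. So there are two bonds to watch at one carbon. Br9-C1 forms. C1-Br8 breaks. The formal charge that was drawn on Br9 is drawn on Br8 at the end.

What do we want to know? Do the two bonds change as a pair, or does one of them run in front of the other? How long are the two contacts to C1 as we walk along the path? And how high is the top?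

Two conventions go up in the corner of the board. For the bonds, by bond order is meant the Wiberg bond order in the IAO basis. For the energies, unless something else is named, an energy here is an electronic energy at B3LYP-D3(BJ)/ma-def2-SVP (with p functions on hydrogen) in a conductor-like polarizable continuum model of acetonitrile, and a barrier is counted from the complex of the two partners; the geometries were optimised in that medium too.

We start walking from the reactant end and stop on the way up, with our eyes on C1 and its two bromines. In the calculation, 25% into the stretch of the path in which the bonds change, the electronic energy at B3LYP-D3(BJ)/ma-def2-SVP (with p functions on hydrogen) in a conductor-like polarizable continuum model of acetonitrile stands at 7.7 kcal/mol above the complex of the two partners; Br9-C1 is 3.05 Å long (bond order 0.10), C1-Br8 is 2.44 Å long (0.58).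

That gives us both contacts at one place, so the question of sequence can be put now: which of the two bonds is in front? As computed, along the path Br9-C1 lags behind C1-Br8.

Next we go over the top and look near the product end, again at the two distances to C1 and at the two bond orders. There, 97% into the stretch of the path in which the bonds change, the electronic energy at B3LYP-D3(BJ)/ma-def2-SVP (with p functions on hydrogen) in a conductor-like polarizable continuum model of acetonitrile stands at 3.0 kcal/mol above the complex of the two partners; Br9-C1 is 2.16 Å long (bond order 0.81), C1-Br8 is 3.28 Å long (0.03).

What remains is the height of the top itself, the one thing we have walked past. For the path we have just followed, the optimised saddle point gives a barrier in electronic energy above the complex of the two partners at B3LYP-D3(BJ)/ma-def2-SVP (with p functions on hydrogen) in a conductor-like polarizable continuum model of acetonitrile that comes to 9.7 kcal/mol. We also have a second look at the same geometries with another functional and basis, and we write it right beside the other on the board: it yields a barrier in electronic energy above the complex of the two partners at ωB97M-V/def2-TZVP//B3LYP-D3(BJ)/ma-def2-SVP (with p functions on hydrogen) in a conductor-like polarizable continuum model of acetonitrile that comes to 16.8 kcal/mol.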